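`C[BH-:7](C)[O+:5]=[C:8](C)CC1CC1`

Two methyl groups and the hydrogen H7 sit on the boron B7, while a methyl group and a methylene group bearing a three-membered carbon ring sit on the carbon C8, in the step `C[BH-:7](C)[O+:5]=[C:8](C)CC1CC1>>C[B:7](C)[O:5][C@H:8](C)CC1CC1`. As drawn, from left to right, this step is a hydride shift from boron to carbon in the Lewis adduct of a borane and a carbonyl compound. The reactant `C[BH-:7](C)[O+:5]=[C:8](C)CC1CC1` is that adduct, neutral overall, with its two formal charges on neighbouring atoms. B7 carries the formal negative charge. O5 has the formal positive charge, is bonded to B7 and is joined to C8 by a double bond. C8 has three partners, and none of them is a hydrogen. The product `C[B:7](C)[O:5][C@H:8](C)CC1CC1` is an alkoxydimethylborane with no formal charges. In it, B7 carries its two methyl groups and O5, and O5 stands between B7 and C8. C8 has four different partners and is drawn as a stereocentre of one defined configuration. Between these two structures, H7 passes from B7 to C8. The H7-C8 bond forms, the B7-H7 bond breaks, and C8-O5 drops to a single bond. Each barrier stands above the reactant at its lowest located minimum; barriers are told in electronic energy, at B3LYP-D3(BJ)/def2-SVP; a solvent model enters by single points alone, on the geometries optimised in the gas phase. This step has a barrier of 14.7 kcal/mol in a conductor-like polarizable continuum model of acetonitrile and one of 15.5 kcal/mol in the SMD (solvation model based on density) continuum model of acetonitrile; that makes a shift of +0.8 kcal/mol. Taking the 257 counted steps of the class together, the barrier shifts by a median of +0.6 kcal/mol, in eight of ten steps by +0.3 kcal/mol to +0.8 kcal/mol; this step belongs to those counted and lies at the upper edge of that span. Turning to a further step of this class, add 0.6 kcal/mol to the value in the conductor-like model of acetonitrile, and the result estimates that step's barrier in the SMD model of acetonitrile, plus or minus 0.3 kcal/mol, the farthest that the span runs from its median; that margin is on the change of model alone. This step's barrier by the rule is 14.7 kcal/mol plus 0.6 kcal/mol, which is 15.3 kcal/mol; in the SMD model of acetonitrile the calculation finds 15.5 kcal/mol; the two lie 0.2 kcal/mol apart, inside the margin; the barrier in the conductor-like model of acetonitrile, left as it is, lies 0.8 kcal/mol from the value computed in the SMD model of acetonitrile.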